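`C[Si](C)(C)[c:3]1c(=O)o[cH:4][cH:9][cH:1]1.Br[C:6]#[CH:7]`

The bonds at issue, C3-C6 and C4-C7, join labelled atoms of the two molecules in `C[Si](C)(C)[c:3]1c(=O)o[cH:4][cH:9][cH:1]1.Br[C:6]#[CH:7]>>C[Si](C)(C)[C@@:3]12C(=O)O[C@@H:4]([CH:9]=[CH:1]1)[CH:7]=[C:6]2Br`. The step drawn here, read from left to right, is a Diels-Alder reaction of a 2-pyrone with an alkyne. On the left stands the pyrone, a six-membered ring of five carbons and one oxygen, with a carbonyl group in the ring beside that oxygen. C3 is bonded to the carbonyl carbon and carries a trimethylsilyl group; C4 is bonded to the ring oxygen and carries a hydrogen; C9 and C1, each with one hydrogen, link C4 to C3. The partner is bromoacetylene, a two-carbon alkyne with bromine on C6 and hydrogen on C7. On the right stands one molecule, a bicyclic lactone. C3-C6 and C4-C7 are the two new bonds: C3 meets the bromine-bearing carbon, and C4 meets the hydrogen-bearing end of the alkyne. No bond between two atoms is lost outright. C3-C1 and C9-C4 each drop to a single bond, C1-C9 rises to a double bond, and C6-C7 drops to a double bond. C3 and C4 are bridgeheads, linked by three two-atom bridges: C1 and C9, C6 and C7, and the carbonyl carbon and oxygen of the lactone. The product is drawn with defined configuration at C3 and C4. Both levels are run on one set of geometries, from B3LYP-D3(BJ)/def2-SVP; reaction energies are differences between the separate, relaxed molecules of the two sides; all energies are electronic energies in the gas phase. For this step the calculation gives a reaction energy of -39.8 kcal/mol at B3LYP-D3(BJ)/def2-SVP and of -41.1 kcal/mol at ωB97M-V/def2-TZVP, a shift of -1.3 kcal/mol. Within the class, over 389 counted steps, the same change of level shifts the reaction energy by -2.1 kcal/mol in the median, by -3.2 kcal/mol to -1.2 kcal/mol in eight of ten; this step is among those counted and lies inside that span. With a further step of this class in hand, the class's rule gives its reaction energy at ωB97M-V/def2-TZVP as the one at B3LYP-D3(BJ)/def2-SVP less 2.1 kcal/mol, usually to within 1.1 kcal/mol, as far as that span reaches from the median; the margin tells how well the one level can stand in for the other in this class, not how accurate either is. For this step the rule yields -39.8 kcal/mol less 2.1 kcal/mol, that is -41.9 kcal/mol, where ωB97M-V/def2-TZVP gives -41.1 kcal/mol, a gap of 0.8 kcal/mol, inside the margin.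

How often such an estimate holds was counted on some computed cases of the class; for further cases it may hold less often.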